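In the nitrile oxide `N#C[C:3]#[N+:1][O-:7]`, C3 bears a cyano group and is joined to N1, which carries the formal positive charge beside the negatively charged O7. In the alkene `COC(=O)[C:5](Cl)=[CH2:6]`, C5 carries a chlorine atom and a methyl ester group, while C6 is an unsubstituted methylene end. The product `COC(=O)[C@@:5]1(Cl)[C:3](C#N)=[N:1][O:7][CH2:6]1` contains a ring of five atoms. To reach it, C3-C5 forms and O7-C6 forms, C3-N1 drops to a double bond, and C5-C6 drops to a single bond. At the saddle point the reacting atoms form a ring of five atoms, with the ester carbonyl group s-cis to the reacting C5-C6 double bond.

From the structures alone, the forecaster reasoned that the cyano group would make the nitrile oxide very reactive. It reasoned that chlorine and ester would activate the alkene, although the pairing should not be a classic match of opposite partners. The forecaster thought that joining carbon to the doubly substituted C5 would cost something, so the climb was expected to lie a little above that of a plain terminal alkene. For the energy released, the forecaster argued that trading two pi bonds for two sigma bonds should pay well. It thought that the cyano group would stay conjugated in the product, while the ester would give up its conjugation with the alkene and should trim the gain.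

Any energy needs a convention: barriers are counted from the separated molecules; unless something else is named they are given in electronic energy, in the gas phase, at ωB97M-V/def2-TZVP//B3LYP-D3(BJ)/def2-SVP. Under that convention the saddle point stands for a 14.3 kcal/mol barrier in electronic energy above the separated molecules at ωB97M-V/def2-TZVP//B3LYP-D3(BJ)/def2-SVP in the gas phase. On the height of this climb, the blind forecast of 12.5 kcal/mol for the barrier in electronic energy above the separated molecules at ωB97M-V/def2-TZVP//B3LYP-D3(BJ)/def2-SVP in the gas phase came out 1.8 kcal/mol too low, which counts as a hit. Across the whole step the calculation finds a reaction energy in electronic energy between the separate, relaxed molecules of the two sides at ωB97M-V/def2-TZVP//B3LYP-D3(BJ)/def2-SVP in the gas phase that comes to -46.7 kcal/mol. The blind forecast of -42.0 kcal/mol for the reaction energy in electronic energy between the separate, relaxed molecules of the two sides at ωB97M-V/def2-TZVP//B3LYP-D3(BJ)/def2-SVP in the gas phase came out 4.7 kcal/mol too high.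

From where is the barrier counted? A second starting point turns the same saddle point into an 18.8 kcal/mol barrier in electronic energy above the complex of the two partners at ωB97M-V/def2-TZVP//B3LYP-D3(BJ)/def2-SVP in the gas phase. At the level of the geometry itself, counted from the complex of the two partners the barrier in electronic energy at B3LYP-D3(BJ)/def2-SVP in the gas phase is 6.8 kcal/mol higher than counted from the separated molecules. One caution: in a basis of this size each partner borrows the other's basis functions once the two are close, which lowers the complex and the transition state by a few kcal/mol against the separated molecules (basis-set superposition).

Next comes the level of theory: keeping the structures of the saddle point and of the minima on both sides as B3LYP-D3(BJ)/def2-SVP gave them, the barrier in electronic energy above the separated molecules in the gas phase is 10.7 kcal/mol at B3LYP-D3(BJ)/def2-SVP, 13.3 kcal/mol at B3LYP-D3(BJ)/def2-TZVP, 15.5 kcal/mol at M06-2X/6-311+G(d,p), 14.1 kcal/mol at M06-2X/6-31G(d) and 14.3 kcal/mol at ωB97M-V/def2-TZVP. Against the geometry's own level, going from B3LYP-D3(BJ)/def2-SVP to B3LYP-D3(BJ)/def2-TZVP//B3LYP-D3(BJ)/def2-SVP, in electronic energy in the gas phase, raises the barrier, counted from the separated molecules, by 2.6 kcal/mol. With another functional, going from B3LYP-D3(BJ)/def2-SVP to M06-2X/6-311+G(d,p)//B3LYP-D3(BJ)/def2-SVP, in electronic energy in the gas phase, raises the barrier, counted from the separated molecules, by 4.8 kcal/mol, and going from B3LYP-D3(BJ)/def2-SVP to M06-2X/6-31G(d)//B3LYP-D3(BJ)/def2-SVP, in electronic energy in the gas phase, raises the barrier, counted from the separated molecules, by 3.4 kcal/mol.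

The medium is the remaining variable. For acetonitrile, going from the gas phase to a conductor-like polarizable continuum model of acetonitrile at B3LYP-D3(BJ)/def2-SVP, in electronic energy, raises the barrier, counted from the separated molecules, by 1.6 kcal/mol, and going from the gas phase to the SMD (solvation model based on density) continuum model of acetonitrile at B3LYP-D3(BJ)/def2-SVP, in electronic energy, raises the barrier, counted from the separated molecules, by 1.3 kcal/mol. For toluene, going from the gas phase to a conductor-like polarizable continuum model of toluene at B3LYP-D3(BJ)/def2-SVP, in electronic energy, moves the barrier, counted from the separated molecules, by 0.9 kcal/mol, which counts as about the same, and going from the gas phase to the SMD (solvation model based on density) continuum model of toluene at B3LYP-D3(BJ)/def2-SVP, in electronic energy, raises the barrier, counted from the separated molecules, by 1.4 kcal/mol.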